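How far along its path does the saddle point of this step lie, and does it go with the others of its class?

Begin at the reactant end of the path, before any bond has started to change, with the two molecules side by side and each still as drawn. The whole step, with its reacting atoms labelled, runs like this: `c1ccc([C:4]#[N+:5][CH2-:3])cc1.FC(F)C[C:7]#[CH:8]>>FC(F)C[C:7]1=[CH:8][CH2:3][N:5]=[C:4]1c1ccccc1`. As drawn, from left to right, this step is a 1,3-dipolar cycloaddition of a nitrile ylide to an alkyne.

Take the ylide, `c1ccc([C:4]#[N+:5][CH2-:3])cc1`, atom by atom. C4 bears a phenyl ring and is joined by a triple bond to N5, which carries the formal positive charge. N5 is bonded on to C3, a methylene end with two hydrogens and the formal negative charge. So the ylide offers a chain of three atoms, C4, N5 and C3, with a carbon at each end.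

Now the alkyne, `FC(F)C[C:7]#[CH:8]`. C7 and C8 are the two carbons of its triple bond. C8 is the terminal carbon and bears one hydrogen. C7 bears a methylene group, and that methylene leads on to a carbon with two fluorines and one hydrogen, a difluoroethyl group as a whole. The fluorines therefore stand on the carbon next but one to C7.

Which bonds have to form? Read them off the product, `FC(F)C[C:7]1=[CH:8][CH2:3][N:5]=[C:4]1c1ccccc1`. C4-C7 forms, joining the phenyl-bearing carbon of the ylide to the substituted carbon of the alkyne. C3-C8 forms, joining the methylene end to the terminal carbon. Those are the two new bonds, and the drawing shows no bond breaking outright. What else differs is the multiplicity of bonds already there: C7-C8 is drawn triple in the alkyne and double in the product, and the carbon-nitrogen triple bond of the ylide is drawn as a double bond in the product.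

The product holds one five-membered ring. Going round it, you meet C4, C7, C8, C3 and N5, and then C4 again. The groups stay on their atoms: the phenyl ring on C4, the difluoroethyl group on C7, one hydrogen on C8, two hydrogens on C3, which now stands between C8 and N5. C4 and C7, the two carbons that carry the groups, are neighbours in the ring.

What the path adds to this drawing is how far C4-C7 and C3-C8 have come at the saddle point, between the reactant end where we began and this product.

A bond's progress is the share made of its change in Wiberg bond order from end to end of the path; the energies, electronic, in the gas phase, at B3LYP-D3(BJ)/def2-SVP, count from the complex of the two partners. The barrier comes to 10.2 kcal/mol, the reaction energy to -87.1 kcal/mol. The saddle point in numbers: C4-C7 2.47 Å (bond order 0.20) and C3-C8 2.46 Å (bond order 0.21). There the two forming bonds have come 20% of their way on the mean; in its class, 207 steps computed alike, the median is 19% and eight of ten lie between 16% and 20%: this step lies at the upper edge of that span, within a point of its end. These steps split at their median reaction energy, -86.8 kcal/mol: the more downhill half has its saddle points at a median of 18%, the other half at 19%: within a point of each other: in this class the two halves do not part; this step is of the more downhill half. Taken class by class, 167 classes computed alike: the classes' saddle points lie at a median of 26% in the third with the most downhill median reaction energies (-107.9 kcal/mol to -35.0 kcal/mol), 39% in the middle third, 51% in the third at the uphill end (-7.8 kcal/mol to +38.4 kcal/mol); this step's class, at -86.8 kcal/mol, belongs to the first third; for related steps textbooks know this direction, the more downhill the earlier the saddle point, as the Hammond postulate. A next step of this step's class has 3 points to allow for around the class's median: eight of ten or more of its steps keep within that.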